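Here is the step. `[Rh+2:1]<-1<-2<-3<-4([O:2]C(C(C)(C)C)=[O:6])(<-[n:5]5c(-c6[cH:4]cccn6)nccc5Sc5cccc(C(F)(F)F)c5)<-[c]5(C)[c]4([c]1(C)[c-]2([c]35C)C)C>>[Rh+2:1]<-1<-2<-3<-4<-5(<-[O:2]=C([OH:6])C(C)(C)C)(<-[c-]6([c]4(C)[c]1([c]3(C)[c]26C)C)C)[c:4]1c(-c2nccc(Sc3cc(ccc3)C(F)(F)F)[n:5]25)nccc1` OrbMol v2 (a neural network potential) provided both energies and geometries. I walk in from the far end of the structure. I begin at the trifluoromethyl group on a benzene ring. That group sits meta to a sulfur atom. The sulfur links the benzene ring to a pyrimidine ring. I move along the pyrimidine ring to N5, the nitrogen next to the carbon that carries a pyridine ring. The other pyrimidine nitrogen holds nothing. N5 holds Rh1, and now I have reached the metal. The ligands on Rh1 at the start include pentamethylcyclopentadienyl and pivalate. O2 holds the metal, and O6 is the other oxygen of that carboxylate, with a tert-butyl group on its carbon. I turn back to the pyridine ring. Its nitrogen holds nothing either. C4 lies next to the carbon joined to the pyrimidine ring, and C4 carries H4. What changes hands here? As drawn, Rh1-C4 and H4-O6 form, and C4-H4 breaks. The change drawn is a metalation of an aromatic carbon by rhodium, with the proton passed to a bound carboxylate.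

The drawing leaves me questions. Is C4 already near the metal? At the start C4 touches Rh1, though no bond is drawn. Which form of the carboxylate do I start from? The start is the form with one arm of the carboxylate free, and the cost of reaching it from the chelate is not counted. What charge do I carry along? The complex carries a single positive charge, with no counterion.

I follow the metal and C4 first. Before the step Rh1-C4 is 2.65 Å, at the transition state 2.23 Å, after the step 2.04 Å. Now I follow H4. Where does it stand at the saddle point? C4-H4 is 1.09 Å before the step and 1.31 Å at the saddle. At the transition state H4-O6 is 1.34 Å, after the step 0.98 Å. Does it travel in a line or on a bent path? At the transition state the angle C4-H4-O6 comes to 166°. Does the carboxylate loosen its hold as H4 arrives? Rh1-O2 goes from 2.04 Å through 2.09 Å at the transition state to 2.16 Å. How does the metal frame the new bond? At the saddle point the angle O2-Rh1-C4 comes to 100°. Does the new ring take shape early? The angle N5-Rh1-C4 moves from 76° in the transition state to 78° after the step. That ring holds Rh1, N5 and C4 and has five members. The acid stays on Rh1 through O2.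

What does all this cost? OrbMol v2 was fitted to ωB97M-V/def2-TZVPD; a small network trained at this level on similar steps corrected the electronic energies. Electronic energies include no zero-point energy, and a hydrogen moves in this step. Gas-phase electronic energy is meant, measured from the starting minimum. The step takes a climb of 7.7 kcal/mol to the saddle point. One starting conformer stands behind the barrier. Where does it end? The second minimum sits 9.1 kcal/mol below the first.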